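`C[C:1](C)([N:2]=O)[CH:7](N)[CH3:3]`

Let us draw the ring on the board: C1, N2, C3 and C7, the four reacting atoms that form the ring at the transition state. The starting molecule is `C[C:1](C)([N:2]=O)[CH:7](N)[CH3:3]`. C1 carries two methyl groups and the nitroso nitrogen N2. Its neighbour C7 carries the amino group and the methyl carbon C3. On the right we write `C[C:1](C)=[CH:7]N` and `O=[N:2][CH3:3]`, so the methyl group ends up on the nitroso nitrogen and the carbon skeleton is left as an enamine.

Now we read the bookkeeping off the two drawings. C3-N2 forms. C7-C3 breaks, and C1-N2 breaks. C1-C7 rises to a double bond. The methyl carbon changes partners across the ring, and the nitrogen changes partners as well.

What do we want to know? How high is the climb? Where along the path does the transition state lie? And do the two bonds at nitrogen change together or one after the other?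

We fix our conventions and then walk the path: the level is B3LYP-D3(BJ)/def2-SVP in the gas phase and the energies are given in electronic energy, unless something else is named; a barrier is counted from the minimum at the reactant end of the path. And for the bonds, by bond order is meant the Wiberg bond order in the IAO basis.

We begin near the reactant end and look at the methyl carbon C3, which stands between C7 and N2, and at the link from nitrogen to C1. The calculation finds that at 25% of the stretch of the path in which the bonds change the electronic energy at B3LYP-D3(BJ)/def2-SVP in the gas phase is 51.1 kcal/mol above the minimum at the reactant end of the path, with C3-N2 at 2.14 Å (bond order 0.28), C7-C3 at 2.14 Å (0.54), C1-N2 at 1.61 Å (0.81).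

Next we ask where the top is. On this path the transition state comes at 35% of the stretch of the path in which the bonds change. The climb comes out as a 54.2 kcal/mol barrier in electronic energy above the minimum at the reactant end of the path at B3LYP-D3(BJ)/def2-SVP in the gas phase. On the same geometries we also have a 64.7 kcal/mol barrier in electronic energy above the minimum at the reactant end of the path at ωB97M-V/def2-TZVP//B3LYP-D3(BJ)/def2-SVP in the gas phase.

Beyond the top, the thing to watch is the nitrogen. How does its bond to C3 stand there, and what holds it to C1? Let us pick a point on the product side of the saddle and read all three distances again. There, at 76% of the stretch of the path in which the bonds change the electronic energy at B3LYP-D3(BJ)/def2-SVP in the gas phase is 32.0 kcal/mol above the minimum at the reactant end of the path, with C3-N2 at 1.52 Å (bond order 0.96), C7-C3 at 2.66 Å (0.01), C1-N2 at 1.91 Å (0.41).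

That leaves our question on the sequence at nitrogen, where one bond is made and one is given up. We mark on the board where each of the two passes its midpoint. For the new bond, C3-N2 is half changed at 37% of the stretch of the path in which the bonds change. For the old one, C1-N2 is half changed at 70% of that stretch. As for the sequence of the two, along the path C1-N2 lags behind C3-N2.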